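Question: for the step `C=[CH:8][O:5][N:7](O)[O:4]C>>C=[CH:8][O:4]C.O[N:7]=[O:5]`, how high is the barrier, how long are the breaking bonds at the transition state, and where along the path does that transition state lie?

On seeing the structures, the forecaster pictured a single cyclic rearrangement within one small ring of reacting atoms. The drawn structures say what has to happen. In `C=[CH:8][O:5][N:7](O)[O:4]C` the vinyl carbon C8 is bonded to O5, O5 is bonded to N7, and N7 carries a hydroxyl group and the methoxy oxygen O4. In the products C8 sits on O4, giving `C=[CH:8][O:4]C`, and N7 keeps its hydroxyl group and O5, giving `[O:5]=[N:7]O`. C8-O4 forms, while C8-O5 breaks and N7-O4 breaks. N7-O5 rises to a double bond. The reacting atoms C8, O5, N7 and O4 form a ring of four atoms at the transition state.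

The forecaster reasoned that such a small cyclic array would be costly, since the carbon would have to be partly bonded to two oxygens at once with a small ring angle. It reasoned that the barrier should therefore be high in spite of a thermodynamic pull toward the products. That pull was expected to come from trading weak single bonds between nitrogen and oxygen for a strong double bond between them. The forecaster thought that the vinyl group would help somewhat, on the mistaken premise that it would spread any positive or radical-like character that might develop at C8; C8 is vinylic, not allylic, so a cation or radical left there by breaking C8-O5 would not be conjugated with the double bond. It also thought that the methyl group would make O4 a slightly better partner for the migrating carbon. Weighing the cost of the ring against the weakness of the breaking bond at nitrogen, the forecaster guessed a barrier. For the geometry, both breaking bonds were expected to be clearly stretched, and the bond from carbon was expected to be stretched further than the bond from nitrogen. The forecaster judged that a compact cycle with one forming and two breaking bonds should lie about midway between the two ends, so it guessed a central transition state.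

Now the calculation, beginning with the geometry. The optimised reactant has C8-O5 at 1.37 Å at the reactant end of the path, and the saddle point has C8-O5 at 1.63 Å at the transition state. For this carbon-oxygen distance, the forecast of 1.95 Å for C8-O5 is 0.32 Å longer than the calculated value. The second breaking bond starts with N7-O4 at 1.39 Å at the reactant end of the path, and the computed saddle point shows N7-O4 at 1.86 Å at the transition state. The forecast of 1.85 Å for N7-O4 is 0.01 Å shorter than the calculated value and counts as a hit. The guess that the bond from carbon would be stretched further does not hold: N7-O4 is the more stretched of the two. The new bond appears with C8-O4 at 1.78 Å, on its way to C8-O4 at 1.37 Å at the product end of the path.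

The energy comes next, and a convention is needed for it: the level is ωB97M-V/def2-TZVP//B3LYP-D3(BJ)/def2-SVP in the gas phase and the energies are given in electronic energy, unless something else is named; a barrier is counted from the minimum at the reactant end of the path. The climb from the reactant to the four-membered saddle point comes out as a 60.0 kcal/mol barrier in electronic energy above the minimum at the reactant end of the path at ωB97M-V/def2-TZVP//B3LYP-D3(BJ)/def2-SVP in the gas phase. On the height of this climb, the blind forecast of 40.0 kcal/mol for the barrier in electronic energy above the minimum at the reactant end of the path at ωB97M-V/def2-TZVP//B3LYP-D3(BJ)/def2-SVP in the gas phase lies 20.0 kcal/mol under the calculated value. Across the whole step the calculation finds a reaction energy of -32.7 kcal/mol in electronic energy between the minima at the two ends of the path at ωB97M-V/def2-TZVP//B3LYP-D3(BJ)/def2-SVP in the gas phase.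

What remains is the place of the saddle point along the path, which is read from bond orders; by bond order is meant the Wiberg bond order in the IAO basis, by charge the IAO charge, at B3LYP-D3(BJ)/def2-SVP. Bond by bond, C8-O4 has made 46% of its change in bond order at the transition state, C8-O5 has made 39% of its change in bond order, and N7-O4 has made 51% of its change in bond order. Over the set, the three forming and breaking bonds have made 46% of their change in bond order on average. As to the position of the saddle point, the blind forecast that the transition state would be central holds: this is a central transition state.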